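How far can the median of a class stand in for one of its members? Take one case with me and follow it from the drawing onward.

The reactant is `N[C:9]1=[N:4][O:5][C:1](=O)C1`. You see a ring of five atoms: C9 carries the amino group and is double-bonded to N4, N4 is bonded to O5, O5 to C1, and C1 is the carbon with the doubly bonded oxygen; a methylene group links C1 back to C9. The product is `N[C@@:9]12C[C:1](=O)[N:4]1[O:5]2`. What has to happen between the two drawings? C1-O5 breaks. C1-N4 forms, and C9-O5 forms. C9-N4 drops to a single bond. The product then holds a ring of three atoms, made of C9, N4 and O5, joined along C9-N4 to a ring of four atoms. At the transition state the reacting atoms C1, N4, O5 and C9 form a ring of four atoms.

To what class does this belong, and over what is it counted? The class is defined by the bonds that form, break and change their bond order (C1-N4 and C9-O5 form, C1-O5 breaks, and C9-N4 changes its bond order), by one reactant molecule and by the RGD1 data set, computed anew at B3LYP-D3(BJ)/def2-SVP; nothing else is shared by rule. The numbers of the class are counted over 47 of the reactions of this class from the RGD1 data set that we have computed anew, each with a path of our own that joins its two ends.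

Begin with geometry. How close do the atoms come at the compact end of the class? There you find a 10th-percentile C1-N4 length of 1.50 Å at the transition states of the class, a 10th-percentile C9-O5 length of 1.59 Å and a 10th-percentile C1-O5 length of 1.67 Å. What does the card say for our own case? For the bond from carbon to nitrogen, the class card's estimate of 2.21 Å for C1-N4 at the transition state, made without this reaction, came out 0.53 Å too long. For the bond from C9 to oxygen, the class card's estimate of 1.71 Å for C9-O5 at the transition state, made without this reaction, came out 0.12 Å too short. For the bond that is given up, the class card's estimate of 2.18 Å for C1-O5 at the transition state, made without this reaction, came out 0.58 Å too long. The optimised saddle point itself has 1.68 Å for C1-N4 and 1.83 Å for C9-O5 and 1.60 Å for C1-O5 at the transition state. Set the two bonds to oxygen side by side: C1-O5 at the transition state, 1.60 Å, is shorter than C9-O5, 1.83 Å.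

Lengths are one thing; how far has a bond changed? For that you need a yardstick: bond orders are Wiberg bond orders in the IAO basis, at B3LYP-D3(BJ)/def2-SVP. By it, C1-N4 is further along than C9-O5 at the transition state, and C1-N4 is further along than C1-O5 at the transition state. Where on the path does the saddle point lie? In the calculation, the transition state is central.

Now the energies, and the convention comes with them: the level is ωB97M-V/def2-TZVP//B3LYP-D3(BJ)/def2-SVP in the gas phase and the energies are given in electronic energy, unless something else is named; a barrier is counted from the minimum at the reactant end of the path. What is the anchor? The class has a median barrier of the class of 63.2 kcal/mol in electronic energy above the minimum at the reactant end of the path. Toward its bottom end stands a 10th-percentile barrier of the class of 49.1 kcal/mol. What did the card make of our reaction? Here the class card's estimate of 62.8 kcal/mol for the barrier in electronic energy above the minimum at the reactant end of the path at ωB97M-V/def2-TZVP//B3LYP-D3(BJ)/def2-SVP in the gas phase, made without this reaction, came out 16.0 kcal/mol too low. How good is this way of estimating across the class? The test gives a mean absolute error of 12.3 kcal/mol for the card's own estimate of the barrier in electronic energy (the median of the other members), each member left out in turn, and for 2% of the members the left-out estimate lies within two kcal/mol of the calculated barrier. And what of the reaction itself? Between reactant and product the calculation finds a reaction energy of 46.6 kcal/mol in electronic energy between the minima at the two ends of the path at ωB97M-V/def2-TZVP//B3LYP-D3(BJ)/def2-SVP in the gas phase. The climb to the saddle point comes out as a barrier of 78.8 kcal/mol in electronic energy above the minimum at the reactant end of the path at ωB97M-V/def2-TZVP//B3LYP-D3(BJ)/def2-SVP in the gas phase.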